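Two acyl groups sit on one chain. In `C/[N:3]=[CH:1]/[CH:5]=[CH:6]\[O:9][C:7](=O)c1ccccc1Cl` a methyl group stands on the imine nitrogen N3, and C7, the carbonyl carbon bonded to O9, carries a 2-chlorophenyl ring with its chlorine on the ring atom next to the point of attachment. In `C/[N:3]=[CH:1]/[CH:5]=[CH:6]\[O:9][C:7](=O)C[Si](C)(C)C` the chain is the same, and C7 carries a (trimethylsilyl)methyl group: a methylene bonded to C7, with silicon on that methylene.

What happens to these atoms? The reaction as drawn for the 2-chlorophenyl member, `C/[N:3]=[CH:1]/[CH:5]=[CH:6]\[O:9][C:7](=O)c1ccccc1Cl>>C[N:3](/[CH:1]=[CH:5]\[CH:6]=[O:9])[C:7](=O)c1ccccc1Cl`, moves the acyl group from oxygen to nitrogen: N3-C7 forms and O9-C7 breaks. Along the chain, N3-C1 drops to a single bond, C1-C5 rises to a double bond, C5-C6 drops to a single bond and C6-O9 rises to a double bond. The varied group stands directly on C7, an atom that gains one bond and loses another.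

What would this change do at C7? The forecaster reasoned that the outcome would hang on how electrophilic C7 would be. The forecaster thought that the carbon-silicon bond would push electron density toward C7. It reasoned that the ortho chlorine would twist the ring out of conjugation with the carbonyl and would add an inductive pull on C7. The forecaster concluded that the 2-chlorophenyl member would have the lower barrier. It guessed a figure for the gap as well.

Unless something else is named, an energy here is an electronic energy at ωB97M-V/def2-TZVP on geometries from B3LYP-D3(BJ)/def2-SVP in the gas phase, and a barrier is counted from the reactant at its lowest located minimum. The blind forecast that the 2-chlorophenyl member would have the lower barrier holds: the barrier in electronic energy above the reactant at its lowest located minimum at ωB97M-V/def2-TZVP//B3LYP-D3(BJ)/def2-SVP in the gas phase for the 2-chlorophenyl member, 11.1 kcal/mol, is lower than that for the (trimethylsilyl)methyl member, 16.7 kcal/mol. As for the size of the gap, the blind forecast of 2.0 kcal/mol for the gap by which the 2-chlorophenyl member would lie below the other, both barriers taken in electronic energy above the reactant at its lowest located minimum at ωB97M-V/def2-TZVP//B3LYP-D3(BJ)/def2-SVP in the gas phase, came out 3.6 kcal/mol too small. In the calculation, the barrier in electronic energy above the reactant at its lowest located minimum at ωB97M-V/def2-TZVP//B3LYP-D3(BJ)/def2-SVP in the gas phase of the 2-chlorophenyl member lies 5.6 kcal/mol below that of the (trimethylsilyl)methyl member.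

How far have the two bonds at C7 come at the transition state? Bond orders are Wiberg bond orders in the IAO basis, at B3LYP-D3(BJ)/def2-SVP. The transition state is early in both members. Take the new bond at C7, the one that N3 makes. The share of its change in bond order that N3-C7 has made at the transition state of the (trimethylsilyl)methyl member, 42%, and that at the transition state of the 2-chlorophenyl member, 39%, are about the same. Then comes the bond that leaves C7 for good. The share of its change in bond order that O9-C7 has made at the transition state of the 2-chlorophenyl member, 24%, is smaller than that at the transition state of the (trimethylsilyl)methyl member, 32%. For the pair read as one, the mean share of their change in bond order that the two forming and breaking bonds have made at the transition state of the 2-chlorophenyl member, 31%, is smaller than that at the transition state of the (trimethylsilyl)methyl member, 37%.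

How evenly do the two bonds change? The synchronicity at the transition state of the 2-chlorophenyl member, 0.75, is smaller than that at the transition state of the (trimethylsilyl)methyl member, 0.85.

Where does the step end? Each member ends with N3 acylated and O9 in a free aldehyde group, as drawn in `CN(/C=C\C=O)C(=O)c1ccccc1Cl` and `CN(/C=C\C=O)C(=O)C[Si](C)(C)C`. The reaction energy in electronic energy between the separate, relaxed molecules of the two sides at ωB97M-V/def2-TZVP//B3LYP-D3(BJ)/def2-SVP in the gas phase for the 2-chlorophenyl member, -5.9 kcal/mol, is lower than that for the (trimethylsilyl)methyl member, -3.3 kcal/mol.

One more pair of barriers remains. The barrier in electronic energy above the reactant at its lowest located minimum at B3LYP-D3(BJ)/def2-SVP in the gas phase for the 2-chlorophenyl member, 9.2 kcal/mol, is lower than that for the (trimethylsilyl)methyl member, 13.7 kcal/mol.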